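Start with what is drawn. The reactant `CC/[CH:9]=[CH:7]/[CH2:2][CH2:6]/[CH:3]=[CH:5]/C` is an open chain holding two double bonds, C7-C9 and C5-C3, joined through the two methylene carbons C2 and C6. C9 carries an ethyl group and C5 carries a methyl group; C7 and C3 carry only hydrogen. The product is `CC[C@@H:9]([C@@H:5](C)[CH:3]=[CH2:6])[CH:7]=[CH2:2]`. To get there, C5-C9 forms and C6-C2 breaks. C3-C6 and C2-C7 each rise to a double bond, while C5-C3 and C7-C9 each drop to a single bond. The reacting atoms make a ring of six atoms at the transition state, and the path studied here is the boat.

What would one expect from the drawing alone? The forecaster reasoned that this is a sigmatropic shift of a plain diene with only alkyl groups at the joining ends. It thought these groups should count for little electronically. The forecaster concluded that the bond changes would run in a single stage with no intermediate, and that neither of the two sigma bonds would precede the other. The transition state was expected to be central. For the height of the barrier, the forecaster assumed a typical chair value for such a shift and expected the boat shape to add a penalty on top of it.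

Now walk along the path. Two conventions are needed at the outset: unless something else is named, an energy here is an electronic energy at B3LYP-D3(BJ)/def2-SVP in the gas phase, and a barrier is counted from the minimum at the reactant end of the path, and the bond orders are of Wiberg's kind, in the IAO basis.

Look at the two sigma bonds near the start of the stretch, where the chain ends C5 and C9 face one another across the ring. In the calculation, 3% into the stretch of the path in which the bonds change, the electronic energy at B3LYP-D3(BJ)/def2-SVP in the gas phase stands at 19.5 kcal/mol above the minimum at the reactant end of the path; C5-C9 is 2.67 Å long (bond order 0.03), C6-C2 is 1.69 Å long (0.90).

The next thing to ask is where the top of the hill sits and what it costs. The calculation puts the saddle point at a barrier in electronic energy above the minimum at the reactant end of the path at B3LYP-D3(BJ)/def2-SVP in the gas phase that comes to 42.0 kcal/mol. A single-point energy on the same geometry gives a barrier in electronic energy above the minimum at the reactant end of the path at ωB97M-V/def2-TZVP//B3LYP-D3(BJ)/def2-SVP in the gas phase that comes to 49.7 kcal/mol. On the height, the blind forecast of 44.0 kcal/mol for the barrier in electronic energy above the minimum at the reactant end of the path at B3LYP-D3(BJ)/def2-SVP in the gas phase came out 2.0 kcal/mol too high, which counts as a hit. As for where the top lies among the bond changes, the blind forecast that the transition state would be central holds: judged by how far the bond changes have come, the transition state is central.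

How do the two sigma bonds look at that summit? There, 50% into the stretch of the path in which the bonds change, the electronic energy at B3LYP-D3(BJ)/def2-SVP in the gas phase stands at 42.0 kcal/mol above the minimum at the reactant end of the path; C5-C9 is 2.29 Å long (bond order 0.37), C6-C2 is 2.32 Å long (0.33). At the transition state, C6-C2 is further along than C5-C9.

Each of the two bonds also has its own midpoint on the path. C6-C2 reaches half of its change at 39% of the stretch of the path in which the bonds change. C5-C9 reaches half of its change at 57% of that stretch. Concerning the sequence, the blind forecast that the two bonds would change together along the path does not hold: along the path C5-C9 lags behind C6-C2.

Does that offset split the path into separate events? The forecast that the path would run in one stage holds: along the path the bonds change in one stage.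

Finally, look at the product end of the stretch, where C2 and C6 have become the ends of two vinyl groups and C5 and C9 sit next to one another in the chain. At this end, 97% into the stretch of the path in which the bonds change, the electronic energy at B3LYP-D3(BJ)/def2-SVP in the gas phase stands at 24.4 kcal/mol above the minimum at the reactant end of the path; C5-C9 is 1.74 Å long (bond order 0.86), C6-C2 is 2.75 Å long (0.02).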